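The question is this: in the step `CC[B:6](CC)[CH2:8][C:7](C1OCCO1)=[O:4]>>CC[B:6](CC)[O:4][C:7](C1OCCO1)=[CH2:8]`, which bonds are new, which are gone, and what sits at the reacting atoms?

Boron B6 in the reactant carries two ethyl groups and the methylene carbon C8, and C8 is bonded to the carbonyl carbon C7, whose oxygen is O4. As drawn, from left to right, this step is a 1,3-shift of boron from carbon to oxygen in an alpha-boryl ketone.

The reactant is a ketone: C7 is double-bonded to O4 and single-bonded to C8 and to a carbon of a ring. That ring has five members, three carbons and two oxygens, and the ring carbon attached to C7 stands between the two oxygens. The product is an alkene with a terminal methylene group at C8, and its inner carbon C7 bears the ring and O4. In the product, O4 links C7 to B6, and the neighbours of boron are two ethyl carbons and one oxygen. On the product side B6-O4 is new, and B6-C8 is gone. C8-C7 rises to a double bond, and C7-O4 drops to a single bond. Neither side bears a formal charge on any atom.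

All energies are electronic energies in the gas phase; by reaction energy is meant the difference between the reactant and the product, each at its lowest located minimum; both levels are run on one set of geometries, from B3LYP-D3(BJ)/def2-SVP. This step's reaction energy reads -18.0 kcal/mol at M06-2X/def2-TZVP and -14.9 kcal/mol at ωB97M-V/def2-TZVP: a shift of +3.1 kcal/mol. Over 88 counted steps of this class, the shift has a median of +3.2 kcal/mol, eight of ten from +2.5 kcal/mol to +3.7 kcal/mol; among those counted, this step lies inside that span. For a further step of this class, the class's rule gives that step's reaction energy at ωB97M-V/def2-TZVP as the one at M06-2X/def2-TZVP plus 3.2 kcal/mol, with a margin of 0.7 kcal/mol, as far as that span reaches from the median; what the margin covers is the shift's spread among the counted steps, not the error of either level. For this step the rule yields -18.0 kcal/mol plus 3.2 kcal/mol, that is -14.8 kcal/mol; at ωB97M-V/def2-TZVP the calculation gives -14.9 kcal/mol, a gap of 0.1 kcal/mol, inside the margin; without the median shift the two values lie 3.1 kcal/mol apart.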